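In `CC#[C:4][C:1](C)(C)[C-:6]=[NH2+:9]>>CC#[C:4][C:6]([NH2:9])=[C:1](C)C`, C6-C4 forms and C1-C4 breaks. A carbon-carbon bond forms, a carbon-carbon bond breaks, a carbon-carbon single bond becomes a double bond and a carbon-nitrogen double bond becomes a single bond: this pattern the step shares with the other members of its class, steps that start from one molecule, all from a public data set, all recomputed at one level. The class takes in which changing bonds share an atom and leaves out all else in a structure; in size the members go up to 9 non-hydrogen atoms.

The reactant is a single open-chain molecule. C1 is a quaternary carbon that carries two methyl groups, C4 and C6. C4 is one end of a carbon-carbon triple bond whose other end bears a methyl group: a propynyl group on C1. C6 has two neighbours, C1 and N9, and carries a formal negative charge. N9 is joined to C6 by a double bond, bears two hydrogens and carries a formal positive charge. The propynyl group changes its point of attachment from C1 to C6, and C4 is the atom that the two bonds share. C6-N9 drops to a single bond, and C6-C1 rises to a double bond. At the saddle point C1, C4 and C6 form a ring of three atoms, and N9 lies outside it. The product `CC#[C:4][C:6]([NH2:9])=[C:1](C)C` carries no formal charge, and C6 now bears the propynyl group, an amino group and the new double bond to C1.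

In this class one molecule passes through the saddle point; its barriers here are measured from the minimum at the reactant end of the path, at B3LYP-D3(BJ)/def2-SVP, gas phase, on that level's own geometries and harmonic frequencies. Zero-point energy is what a molecule's vibrations keep at absolute zero; a barrier takes in its change from starting point to saddle point. This step's barrier goes from 29.2 kcal/mol in electronic energy to 27.0 kcal/mol with zero-point energy: by -2.2 kcal/mol. Over 114 counted steps of the class: a median correction of -1.7 kcal/mol, -2.2 kcal/mol to -1.3 kcal/mol for four in five; this step's correction lies at the lower end of that range. With only the electronic barrier of a further step in hand: take off 1.7 kcal/mol, keep 0.5 kcal/mol as margin; at least four of five counted steps lay inside. 29.2 kcal/mol less 1.7 kcal/mol leaves 27.5 kcal/mol; computed: 27.0 kcal/mol; the gap, 0.5 kcal/mol, lies inside the margin.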